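Cyano member: `COC(=O)[C:4](C#N)=[N+:1]=[N-:5].FC(F)(F)[C:2]#[CH:7]>>COC(=O)[C@:4]1(C#N)[N:1]=[N:5][C:2](C(F)(F)F)=[CH:7]1`.

Vinyl member: `C=C[C:4](C(=O)OC)=[N+:1]=[N-:5].FC(F)(F)[C:2]#[CH:7]>>C=C[C@@:4]1(C(=O)OC)[N:1]=[N:5][C:2](C(F)(F)F)=[CH:7]1`.

Read from left to right, both reactions drawn here are of one class: each is a 1,3-dipolar cycloaddition of a diazo compound to an alkyne.

The one difference between the two: C4 carries a cyano group in the cyano member and a vinyl group in the vinyl member. Everything else in the two drawings is shared. C4 is the carbon of the diazo unit and also bears a methyl ester. It is double-bonded to N1, which holds the formal plus charge, and N1 is double-bonded to N5, which holds the formal minus charge. The alkyne is the same molecule in both reactions: a triple bond C7-C2, with a hydrogen on C7 and a trifluoromethyl group on C2.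

Two bonds form in both members: C4-C7 and N5-C2. C4 joins the alkyne carbon that bears the hydrogen, and N5 joins the one that bears the trifluoromethyl group. No drawn bond breaks outright and no atom leaves. C4-N1 drops to a single bond, and the triple bond C7-C2 ends up as a double bond. The varied group sits directly on C4, an atom that gains a bond.

Each product is a ring of five atoms, C4, N1, N5, C2 and C7, with double bonds at N1-N5 and C7-C2. C4 is a ring carbon with four single bonds, and the ester and the varied group stay on it.

A barrier means, for both members, the height above the separated molecules; all barriers here are electronic energies in the gas phase; one set of geometries, from B3LYP-D3(BJ)/def2-SVP, serves both levels; gaps of 1.0 kcal/mol or less are left uncalled.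

The barriers at B3LYP/def2-SVP are 21.5 kcal/mol for the cyano member and 19.4 kcal/mol for the vinyl member, a gap of 2.1 kcal/mol with the vinyl member as the lower.

At B3LYP-D3(BJ)/def2-SVP the barrier is 14.7 kcal/mol for the cyano member and 12.4 kcal/mol for the vinyl member; the gap is 2.3 kcal/mol, and the lower barrier is the vinyl member's.

With the change of level the cyano member's barrier moves by -6.8 kcal/mol and the vinyl member's by -7.0 kcal/mol: the gap (the vinyl member's barrier less the cyano member's) goes from -2.1 kcal/mol to -2.3 kcal/mol and so moves by 0.2 kcal/mol.

Taking the counted pairs of the class together, 327 pairs of 313 reactions, a gap moves by 0.7 kcal/mol in the median where a barrier moves by 6.9 kcal/mol (sizes alone), and by 1.8 kcal/mol or less in eight pairs of ten; 238 of the pairs have a gap that is called at B3LYP/def2-SVP: at B3LYP-D3(BJ)/def2-SVP the order is kept in 184 of these, turned round in 11 and too close to call in 43; this pair is among those counted.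

Should a further pair of this class come up, what the gap is at B3LYP/def2-SVP serves as the estimate at B3LYP-D3(BJ)/def2-SVP, and eight of ten stay within 1.8 kcal/mol of that; a barrier by itself moves by 6.9 kcal/mol in the median, at least twice as far as a gap (0.7 kcal/mol); how true either level is lies outside these numbers.

This pair's own move of the gap, 0.2 kcal/mol, lies within the 1.8 kcal/mol that covers eight cases of ten; the order of the two holds, with the vinyl member the lower at B3LYP/def2-SVP as at B3LYP-D3(BJ)/def2-SVP.

How often such an estimate holds was counted on some computed cases of the class; for further cases it may hold less often.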